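`N#Cc1cccc([CH2:5][OH:8])c1.COC[N:6]=[CH2:9]`

The carbon C5 carries the hydroxyl oxygen O8, the hydrogen H5 and an aromatic ring, and that ring bears a cyano group in the meta position. O8 carries H8. In the other partner, the nitrogen N6 is double-bonded to the methylene end C9, and N6 also carries a methoxymethyl group. The step as drawn is `N#Cc1cccc([CH2:5][OH:8])c1.COC[N:6]=[CH2:9]>>N#Cc1cccc([CH:5]=[O:8])c1.COC[NH:6][CH3:9]`. 

The step drawn here, read from left to right, is an uncatalysed transfer of two hydrogens from an alcohol to an imine.

H5 leaves C5 and forms the new bond H5-C9, while H8 leaves O8 and forms the new bond H8-N6. Two bonds form and two break. C5-O8 rises to a double bond and C9-N6 drops to a single bond.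

From the structures one would expect a high barrier, since no catalyst would pre-activate either partner. The forecaster reasoned that the cyano group would make H5 a poorer hydride donor and would raise the cost of breaking H5-C5. It reasoned that the same group would make the hydroxyl proton more acidic and would ease the loss of H8 from O8. It expected the change at H8-N6 to come before the change at H5-C5, since the proton should be acidic and nitrogen a good acceptor. The forecaster argued that a harder hydride step would place the transition state near the middle of the path. It expected the path to run in a single stage.

Unless the sentence names something else, read every energy as electronic energy at B3LYP-D3(BJ)/def2-SVP in the gas phase and every barrier as measured from the complex of the two partners. Bond orders are Wiberg bond orders in the IAO basis.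

Take H8-N6 and H5-C9, the two new bonds. In the calculation, the point at 8% of the stretch of the path in which the bonds change has an electronic energy at B3LYP-D3(BJ)/def2-SVP in the gas phase of 13.0 kcal/mol above the complex of the two partners, with 1.86 Å for H5-C9 (bond order 0.06), 1.63 Å for H8-N6 (0.15), 1.11 Å for H5-C5 (0.87), 0.99 Å for O8-H8 (0.73).

Where does the transition state lie? The transition state is reached at 48% of the stretch of the path in which the bonds change. The blind forecast that the transition state would be central holds: the four forming and breaking bonds have made 48% of their change in bond order at the transition state, on average: by that measure (under 40% early, over 60% late) it is central; where it lies on the way, in per cent of the stretch, is another measure.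

How high is that transition state? The calculation gives a 35.5 kcal/mol barrier above the complex of the two partners, in electronic energy at ωB97M-V/def2-TZVP//B3LYP-D3(BJ)/def2-SVP in the gas phase. The path itself has a 28.0 kcal/mol barrier above the complex of the two partners, in electronic energy at B3LYP-D3(BJ)/def2-SVP in the gas phase. The blind forecast of 34.0 kcal/mol for the barrier in electronic energy above the complex of the two partners at B3LYP-D3(BJ)/def2-SVP in the gas phase lies 6.0 kcal/mol over the calculated value.

Do the bonds change together or one after the other? The blind forecast that H8-N6 would change before H5-C5 along the path has the numbers leaning in its favour: they put H8-N6 ahead, though not by enough on every measure for a firm call. Between the bonds at N6 and C5, at the transition state, H5-C5 is less advanced than H8-N6.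

How many stages does the path have? The blind forecast that the path would run in one stage holds: the path has a single stage.

Now look at O8-H8 and H5-C5, the two bonds that break. Just beyond the transition state, the point at 50% of the stretch of the path in which the bonds change has an electronic energy at B3LYP-D3(BJ)/def2-SVP in the gas phase of 28.0 kcal/mol above the complex of the two partners, with 1.48 Å for H5-C9 (bond order 0.38), 1.15 Å for H8-N6 (0.59), 1.30 Å for H5-C5 (0.54), 1.34 Å for O8-H8 (0.30).

At 50% of that stretch the path is not yet at its end: the energy there lies 38.6 kcal/mol above the minimum at the product end of the path. The whole path has a reaction energy of -10.6 kcal/mol between the minima at the two ends of the path, in electronic energy at B3LYP-D3(BJ)/def2-SVP in the gas phase.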